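`CC[N+:3](=[CH2:9])[O-:1].C[C:7](C(F)(F)F)=[CH2:4]>>CC[N:3]1[CH2:9][CH2:4][C@:7](C)(C(F)(F)F)[O:1]1`

`CC[N+:3](=[CH2:9])[O-:1].CO[C:7](C)=[CH2:4]>>CC[N:3]1[CH2:9][CH2:4][C@@:7](C)(OC)[O:1]1`

Each of the two reactions drawn here, read from left to right, is a 1,3-dipolar cycloaddition of a nitrone to an alkene.

One group is swapped between the two drawings: C7 of the alkene carries a trifluoromethyl group in the trifluoromethyl member and a methoxy group in the methoxy member. The rest of the two drawings is identical. The nitrone is the same molecule in both: a methylene carbon, C9, is double-bonded to a positively charged nitrogen, N3, which also holds an ethyl group and a negatively charged oxygen, O1. The alkene has a bare methylene end, C4, double-bonded to C7, and C7 bears a methyl group beside the swapped group. The swapped group therefore sits directly on an atom that picks up a new bond. In both members two bonds form: C9-C4 joins the two methylene carbons, and O1-C7 joins the oxygen to the substituted alkene carbon. C9-N3 drops to a single bond and C4-C7 drops to a single bond, and each of these pairs of atoms stays bonded. Each product is a neutral five-membered ring running N3, C9, C4, C7, O1 and back to N3, with the ethyl group on N3. In the product, C7 holds O1, C4, the methyl group and the swapped group.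

A barrier means, for both members, the height above the separated molecules; the geometries come from the gas phase for both media; the numbers compared are electronic energies at B3LYP-D3(BJ)/def2-SVP; two barriers that lie 1.0 kcal/mol or less apart count as too close to call. The members are compared by their endo transition states, and the exo ones are left out. Endo and exo go by the alkene's methyl group here, and not by its trifluoromethyl or ether group. The barriers in the gas phase are 6.0 kcal/mol for the trifluoromethyl member and 9.6 kcal/mol for the methoxy member; the gap is 3.6 kcal/mol, and the lower barrier is the trifluoromethyl member's. In a conductor-like polarizable continuum model of acetonitrile one finds a barrier of 7.6 kcal/mol for the trifluoromethyl member and of 12.6 kcal/mol for the methoxy member; the trifluoromethyl member's is the lower by 5.0 kcal/mol. Set against the gas phase, the conductor-like model of acetonitrile moves the trifluoromethyl member's barrier by +1.6 kcal/mol and the methoxy member's by +3.0 kcal/mol: the gap (the methoxy member's barrier less the trifluoromethyl member's) goes from +3.6 kcal/mol to +5.0 kcal/mol and so moves by 1.4 kcal/mol. With 211 pairs of 286 reactions of this class counted, the same change of medium moves a barrier by 3.0 kcal/mol in the median and a pair's gap by 0.5 kcal/mol, sizes without sign; eight of ten gaps move by 1.0 kcal/mol or less; of the 136 pairs whose gap is called in the gas phase, the order in the conductor-like model of acetonitrile is the same in 115, the reverse in 2 and too close to call in 19; this pair is among those counted. Should a further pair of this class come up, the gap in the conductor-like model of acetonitrile is estimated as the gap in the gas phase, plus or minus 1.0 kcal/mol in eight cases of ten; the barriers themselves move at least twice as far: 3.0 kcal/mol in the median against 0.5 kcal/mol; these numbers leave aside how near the continuum model comes to the truth. With 1.4 kcal/mol, the move of this pair's gap lies beyond the allowance of 1.0 kcal/mol; the trifluoromethyl member has the lower barrier in the gas phase and in the conductor-like model of acetonitrile alike: the order holds.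

How often such an estimate holds was counted on some computed cases of the class; for further cases it may hold less often.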